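What can be read off the two drawings before any number is asked for? In `O[CH2:3][OH:7].[H]/[N:1]=[N:6]/N=C>>O[CH:3]=[O:7].C=N[NH:6][NH2:1]` a diol, `O[CH2:3][OH:7]`, meets a diazene, `[H]/[N:1]=[N:6]/N=C`. H3-N6 forms and H7-N1 forms. C3-H3 breaks and O7-H7 breaks. The reacting atoms close a ring of six. The second reaction, `O[CH2:3][OH:7].[H]/[N:1]=[N:6]/C>>O[CH:3]=[O:7].C[NH:6][NH2:1]`, has the same diol and the diazene `[H]/[N:1]=[N:6]/C`. The one change sits directly on N6, the atom that takes up H3: a methylideneamino group in one member, a methyl group in the other.

What would one expect from that alone? The forecaster reasoned that H3 would travel with hydridic character and H7 as a proton. It reasoned that N6 should therefore be electrophilic. The forecaster thought the methyl group would push density onto N6 and make the uptake of H3 harder. The conjugated imine group was expected to pull density away from N6 and, mistakenly, to spread the arriving negative charge over a longer chain: uptake of a hydride at N6 leaves that charge on N1, out of conjugation with the imine. The forecaster assumed that this help would count for more at the transition state than in the reactant complex. The forecaster concluded that the methylideneamino member would have the lower barrier.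

What has to be fixed before a barrier can be quoted? The convention: unless something else is named, an energy here is an electronic energy at ωB97M-V/def2-TZVP on geometries from B3LYP-D3(BJ)/def2-SVP in the gas phase, and a barrier is counted from the complex of the two partners. On the order of the two barriers: the blind forecast that the methylideneamino member would have the lower barrier does not hold: the barrier in electronic energy above the complex of the two partners at ωB97M-V/def2-TZVP//B3LYP-D3(BJ)/def2-SVP in the gas phase for the methyl member, 37.3 kcal/mol, is lower than that for the methylideneamino member, 39.4 kcal/mol. The calculation gives the difference plainly: the barrier in electronic energy above the complex of the two partners at ωB97M-V/def2-TZVP//B3LYP-D3(BJ)/def2-SVP in the gas phase of the methylideneamino member lies 2.1 kcal/mol above that of the methyl member. On the size of the gap: the blind forecast of 3.0 kcal/mol for the gap by which the methylideneamino member would lie below the other, both barriers taken in electronic energy above the complex of the two partners at ωB97M-V/def2-TZVP//B3LYP-D3(BJ)/def2-SVP in the gas phase, came out 5.1 kcal/mol too large.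

Where does each transition state stand? A definition is needed here: by bond order is meant the Wiberg bond order in the IAO basis, by charge the IAO charge, at B3LYP-D3(BJ)/def2-SVP. According to the calculation, the transition state is central in both members. The bond at the changed atom is H3-N6. For it the calculation gives that the share of its change in bond order that H3-N6 has made at the transition state of the methyl member, 37%, is smaller than that at the transition state of the methylideneamino member, 43%. What of the proton side? There the share of its change in bond order that H7-N1 has made at the transition state of the methyl member, 49%, is larger than that at the transition state of the methylideneamino member, 42%, and the share of its change in bond order that O7-H7 has made at the transition state of the methylideneamino member, 41%, is smaller than that at the transition state of the methyl member, 48%. Within one member, H3-N6 and H7-N1 are about equally far along at the transition state of the methylideneamino member. In the other, H7-N1 and O7-H7 are about equally far along at the transition state of the methyl member.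

Where does the charge sit? On the substituted nitrogen the calculation finds that the charge on N6 at the transition state of the methyl member, -0.12 e, is more negative than that at the transition state of the methylideneamino member, -0.03 e. Elsewhere in the ring, the two members are about the same in the charge on C3, the charge on O7 and the charge on H7, all at the transition state. Where does each step end? The calculation gives that the reaction energy in electronic energy between the minima at the two ends of the path at ωB97M-V/def2-TZVP//B3LYP-D3(BJ)/def2-SVP in the gas phase for the methyl member, -14.4 kcal/mol, is higher than that for the methylideneamino member, -19.5 kcal/mol. Which charge goes with the barrier in this pair?

In this pair the lower barrier in electronic energy above the complex of the two partners at ωB97M-V/def2-TZVP//B3LYP-D3(BJ)/def2-SVP in the gas phase goes with the less negative charge on N1 at the transition state.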